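Take the bonds that have to be made in `Clc1cccc([C:5]#[N+:9][O-:2])c1.C[C:3](F)=[CH2:1]>>C[C@@:3]1(F)[O:2][N:9]=[C:5](c2cccc(Cl)c2)[CH2:1]1`: C5-C1 and O2-C3. Two bonds form, and you can read both straight off the product. What about bonds to be broken? As drawn, no bond is lost outright; the work is in the bond orders. C5-N9 is a triple bond on the left and a double bond on the right. C1-C3 drops to a single bond.

Now look at the partners. On the left you have `[O-:2][N+:9]#[C:5]c1cccc(Cl)c1`, a nitrile oxide: C5 carries the chlorophenyl ring, N9 stands between C5 and O2, N9 bears a formal positive charge and O2 a formal negative one. The other partner is `[CH2:1]=[C:3](C)F`, and its double bond runs from C1, a methylene end, to C3, which bears a fluorine and a methyl group.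

Which end of the alkene goes to which end of the nitrile oxide? The product tells you: `C[C@@:3]1(F)[O:2][N:9]=[C:5](c2cccc(Cl)c2)[CH2:1]1` has C5 joined to the methylene carbon C1, and O2 joined to C3, the carbon with the fluorine. Walk round its ring and you meet O2, N9, C5, C1, C3 and then O2 again. N9 is doubly bonded to C5 and singly to O2, and the product carries no formal charge. C3 has become a stereocentre, with fluorine, methyl, O2 and C1 around it, and C1 is a ring methylene between C5 and C3. The chlorophenyl ring stays on C5.

What lies between the two sides? One saddle point links the complex of the two partners to the product, and at that saddle point the reacting atoms form a ring of five atoms. How high does it stand?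

Energies are electronic, at B3LYP-D3(BJ)/def2-SVP; the barrier is counted from the complex of the two partners; each number in a solvent rests on single points at the gas-phase geometries and is set against the gas phase; 0.5 kcal/mol or less counts as about the same. For this saddle point the calculation finds a barrier of 17.1 kcal/mol in the gas phase. The conductor-like model lowers the barrier by 0.7 kcal/mol in acetonitrile and lowers it by 0.3 kcal/mol in toluene: the second counts as about the same as in the gas phase. SMD lowers the barrier by 1.1 kcal/mol in acetonitrile and lowers it by 0.3 kcal/mol in toluene: the second counts as about the same as in the gas phase. Which of the two continuum models is used, the conductor-like one or SMD, moves the barrier by no more than 0.5 kcal/mol for either solvent. Charges are IAO charges. The labelled atoms are, as drawn, C5, N9 and O2 of the nitrile oxide and C1 and C3 of the alkene; at them C5-C1 and O2-C3 form, C5-N9 goes from a triple to a double bond and C1-C3 drops to a single bond. Signs aside, the labelled atoms bear about as much charge at the transition state as at the reactant end of the path. Take 100 steps computed alike whose labelled atoms bear about as much charge, signs aside, at the transition state: acetonitrile in the conductor-like model lowers the barrier in 51 of them, leaves it about the same in 33 and raises it in 16; this step is among the 51 with the lower barrier; in SMD acetonitrile lowers this step's barrier.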